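How high is the barrier of this step, when a single saddle point seems to come with so many numbers?

Start with what is drawn: `CCC[N:9](C)C.CC(=O)[CH2:5][Br:1]>>CCC[N+:9](C)(C)[CH2:5]C(C)=O.[Br-:1]`. N9 carries two methyl groups and a propyl chain. C5 is a methylene carbon that bears Br1, and its other neighbour is the carbonyl carbon of a ketone, which also carries a methyl group. On the right, N9 has four carbon neighbours and a positive formal charge, and bromide stands apart as an anion. So N9-C5 forms and C5-Br1 breaks.

The step drawn here, read from left to right, is a Menshutkin reaction (an amine with an alkyl halide).

What should one expect from these structures alone? The forecaster reasoned that N9 should be a good nucleophile with its three alkyl groups. The forecaster argued that the carbonyl group next to C5 should lower the energy of the transition state. The forecaster judged bromide to be a good leaving group. It pictured a transition state with partial positive charge on N9 and partial negative charge on Br1. It reasoned that a polar continuum would stabilise this strongly against the neutral reactants. It concluded that the carbonyl group should pull the barrier down further.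

The forecaster reasoned that charge separation would cost energy and that the medium should recover much of that cost around both ions. The forecaster thought the ketone would slightly destabilise the cation. It expected the step to run downhill.

Now we need a convention for everything that comes next: energies are given in electronic energy at ωB97M-V/def2-TZVP//B3LYP-D3(BJ)/ma-def2-SVP (with p functions on hydrogen) in a conductor-like polarizable continuum model of acetonitrile, unless something else is named, and a barrier is counted from the separated molecules; the geometries were optimised in that medium too.

Begin with the bare electronic energy. The calculation arrives at a barrier in electronic energy above the separated molecules at ωB97M-V/def2-TZVP//B3LYP-D3(BJ)/ma-def2-SVP (with p functions on hydrogen) in a conductor-like polarizable continuum model of acetonitrile that comes to 8.0 kcal/mol. As to the height of the saddle point, the blind forecast of 16.0 kcal/mol for the barrier in electronic energy above the separated molecules at ωB97M-V/def2-TZVP//B3LYP-D3(BJ)/ma-def2-SVP (with p functions on hydrogen) in a conductor-like polarizable continuum model of acetonitrile lies 8.0 kcal/mol over the calculated value.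

From here on the saddle point stays the same, and we walk through the kinds of energy one at a time. Zero-point energy is the energy of vibration that a molecule keeps even in its lowest vibrational state, which the bare electronic energy leaves out. With that term counted, the saddle point has a barrier in electronic energy with zero-point energy above the separated molecules at ωB97M-V/def2-TZVP//B3LYP-D3(BJ)/ma-def2-SVP (with p functions on hydrogen) in a conductor-like polarizable continuum model of acetonitrile that comes to 9.7 kcal/mol.

Enthalpy is the next kind, and for it we find a barrier in enthalpy above the separated molecules at ωB97M-V/def2-TZVP//B3LYP-D3(BJ)/ma-def2-SVP (with p functions on hydrogen) in a conductor-like polarizable continuum model of acetonitrile that comes to 9.6 kcal/mol. Free energy enters after that, with a barrier in free energy (harmonic, 1 atm) above the separated molecules at ωB97M-V/def2-TZVP//B3LYP-D3(BJ)/ma-def2-SVP (with p functions on hydrogen) in a conductor-like polarizable continuum model of acetonitrile that comes to 22.2 kcal/mol. Seen as a shift, going from electronic energy to free energy (harmonic, 1 atm) at B3LYP-D3(BJ)/ma-def2-SVP (with p functions on hydrogen) in a conductor-like polarizable continuum model of acetonitrile raises the barrier, counted from the separated molecules, by 14.3 kcal/mol.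

Changing the treatment of the low modes gives a barrier in free energy (low modes after Grimme, 1 atm) above the separated molecules at ωB97M-V/def2-TZVP//B3LYP-D3(BJ)/ma-def2-SVP (with p functions on hydrogen) in a conductor-like polarizable continuum model of acetonitrile that comes to 22.9 kcal/mol. With the standard state changed as well, the step has a barrier in free energy (low modes after Grimme, 1 M) above the separated molecules at ωB97M-V/def2-TZVP//B3LYP-D3(BJ)/ma-def2-SVP (with p functions on hydrogen) in a conductor-like polarizable continuum model of acetonitrile that comes to 21.0 kcal/mol. The harmonic treatment at that same standard state comes with a barrier in free energy (harmonic, 1 M) above the separated molecules at ωB97M-V/def2-TZVP//B3LYP-D3(BJ)/ma-def2-SVP (with p functions on hydrogen) in a conductor-like polarizable continuum model of acetonitrile that comes to 20.4 kcal/mol.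

That leaves the question of where the step leads. The path ends in a reaction energy in electronic energy between the minima at the two ends of the path at ωB97M-V/def2-TZVP//B3LYP-D3(BJ)/ma-def2-SVP (with p functions on hydrogen) in a conductor-like polarizable continuum model of acetonitrile that comes to -25.9 kcal/mol. The path also shows a reaction energy in electronic energy between the minima at the two ends of the path at B3LYP-D3(BJ)/ma-def2-SVP (with p functions on hydrogen) in a conductor-like polarizable continuum model of acetonitrile that comes to -26.1 kcal/mol. The separate molecules show a reaction energy in electronic energy between the separate, relaxed molecules of the two sides at ωB97M-V/def2-TZVP//B3LYP-D3(BJ)/ma-def2-SVP (with p functions on hydrogen) in a conductor-like polarizable continuum model of acetonitrile that comes to -25.1 kcal/mol. The blind forecast of -8.0 kcal/mol for the reaction energy in electronic energy between the separate, relaxed molecules of the two sides at ωB97M-V/def2-TZVP//B3LYP-D3(BJ)/ma-def2-SVP (with p functions on hydrogen) in a conductor-like polarizable continuum model of acetonitrile lies 17.1 kcal/mol over the calculated value.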